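Start with the bonds that have to be made and broken in `Clc1cccc(C[C:4]#[CH:8])c1.C[BH:5]C>>C[B:5](C)/[CH:8]=[CH:4]/Cc1cccc(Cl)c1`: C8-B5 and C4-H5 form, and B5-H5 breaks. As drawn, from left to right, this step is a hydroboration of an alkyne by a free monomeric borane, boron and hydrogen adding to one side over four centres.

Now read the two partners, and keep your pencil on the labels. On the left you have `[CH:8]#[C:4]Cc1cccc(Cl)c1`, with a triple bond between C4 and C8. C8 is the end carbon and carries its own hydrogen; C4 carries the methylene group that leads to the ring with the chlorine. Beside it stands `C[BH:5]C`, where B5 carries two methyl groups and H5. What do you see on the right? B5 stands on C8, the former H5 stands on C4, and C8-C4 is drawn as a double bond. Your eye belongs on four atoms: C4, C8, B5 and H5. None of them lies in the ring with the chlorine.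

Now for the ground rules of the numbers. The level is B3LYP-D3(BJ)/def2-SVP in the gas phase, the energies are given in electronic energy and a barrier is counted from the complex of the two partners, unless something else is named. Throughout, by bond order is meant the Wiberg bond order in the IAO basis.

Let us walk the path from the reactant end, and you ask the questions as we go. Where along the path does the transition state lie? The transition state comes at 34% of the stretch of the path in which the bonds change. Put your finger on B5, C8, H5 and C4: 34% of the way along the stretch of the path in which the bonds change, the electronic energy at B3LYP-D3(BJ)/def2-SVP in the gas phase lies 5.6 kcal/mol above the complex of the two partners; C8-B5 measures 1.77 Å (bond order 0.55), C4-H5 measures 1.87 Å (0.11), B5-H5 measures 1.25 Å (0.77). How high is the barrier? The calculation gives a barrier of 5.6 kcal/mol in electronic energy above the complex of the two partners at B3LYP-D3(BJ)/def2-SVP in the gas phase. Next to it stands a barrier of 6.1 kcal/mol in electronic energy above the complex of the two partners at ωB97M-V/def2-TZVP//B3LYP-D3(BJ)/def2-SVP in the gas phase.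

Which of the two new bonds has come further at the transition state? At the transition state, C8-B5 is further along than C4-H5. And how does the breaking bond B5-H5 stand against C8-B5 at that place? At the transition state, B5-H5 is less advanced than C8-B5. How far have all three come, counted by bond order? The three forming and breaking bonds have made 27% of their change in bond order at the transition state, on average: by that measure (under 40% early, over 60% late) it is early; where it lies on the way, in per cent of the stretch, is another measure. Do the two new bonds change together or one after the other? Along the path C8-B5 changes before C4-H5. The path runs in one stage.

Now follow H5, which has to pass from B5 to C4: 74% of the way along the stretch of the path in which the bonds change, the electronic energy at B3LYP-D3(BJ)/def2-SVP in the gas phase lies 19.1 kcal/mol below the complex of the two partners; C8-B5 measures 1.58 Å (bond order 0.93), C4-H5 measures 1.13 Å (0.79), B5-H5 measures 1.73 Å (0.13). At 74% of that stretch the path is not yet at its end: the energy there lies 29.9 kcal/mol above the minimum at the product end of the path. Over the step, the calculation finds a reaction energy of -49.0 kcal/mol in electronic energy between the minima at the two ends of the path at B3LYP-D3(BJ)/def2-SVP in the gas phase.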